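Question: how high is the barrier of the step below, and on which choices does the number quoted for it depend?

Answer: the reaction as drawn is `c1coc(-[c:2]2nc[cH:1][n:7][n:3]2)n1.Clc1cccc([C:9]#[CH:6])c1>>Clc1cccc(-[c:9]2[cH:1]cn[c:2](-c3ncco3)[cH:6]2)c1.[N:3]#[N:7]`. In the six-membered ring on the left, C2 carries a five-membered ring of carbon, oxygen and nitrogen atoms and is bonded to N3. C1 carries a hydrogen and is bonded to N7, and N7 and N3 are bonded to each other. In the alkyne, C9 carries the chlorophenyl ring and C6 carries a hydrogen. Two bonds form, C1-C9 and C2-C6, and two break, C1-N7 and N3-C2. N7 and N3 leave as dinitrogen. The product ring is six-membered and holds one nitrogen atom.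

Three questions are open. Does the path stop at a bicyclic adduct? How high is the saddle point, and in which kind of energy? From which zero is that height counted?

The step drawn here, read from left to right, is a Diels-Alder reaction of a triazine or pyridazine with an alkyne in which dinitrogen leaves in the same kinetic step. From the saddle point the path followed at this level leads down to the aromatic ring and dinitrogen and passes the bicyclic adduct's geometry without stopping at a minimum.

The path therefore has one saddle point to discuss, and its height comes next. Unless something else is named, an energy here is an electronic energy at ωB97M-V/def2-TZVP on geometries from B3LYP-D3(BJ)/def2-SVP in the gas phase and a barrier is counted from the separated molecules. The calculation places the saddle point at a barrier of 22.4 kcal/mol at ωB97M-V/def2-TZVP//B3LYP-D3(BJ)/def2-SVP in the gas phase, in electronic energy, above the separated molecules.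

The next kinds of energy keep the same saddle point and the same zero. Zero-point energy is the vibrational energy that a molecule keeps even in its lowest vibrational state. With this term included, the step has a barrier of 22.9 kcal/mol at ωB97M-V/def2-TZVP//B3LYP-D3(BJ)/def2-SVP in the gas phase, in electronic energy with zero-point energy, above the separated molecules. Enthalpy comes next, with a barrier of 22.6 kcal/mol at ωB97M-V/def2-TZVP//B3LYP-D3(BJ)/def2-SVP in the gas phase, in enthalpy, above the separated molecules. Free energy brings a barrier of 35.4 kcal/mol at ωB97M-V/def2-TZVP//B3LYP-D3(BJ)/def2-SVP in the gas phase, in free energy (harmonic, 1 atm), above the separated molecules. The treatment of the low modes is the next choice, and it brings a barrier of 37.1 kcal/mol at ωB97M-V/def2-TZVP//B3LYP-D3(BJ)/def2-SVP in the gas phase, in free energy (low modes after Grimme, 1 atm), above the separated molecules. The standard state is the last choice, and the two free energies then read as a barrier of 33.5 kcal/mol at ωB97M-V/def2-TZVP//B3LYP-D3(BJ)/def2-SVP in the gas phase, in free energy (harmonic, 1 M), above the separated molecules and a barrier of 35.2 kcal/mol at ωB97M-V/def2-TZVP//B3LYP-D3(BJ)/def2-SVP in the gas phase, in free energy (low modes after Grimme, 1 M), above the separated molecules.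

From where is the height counted? Up to here the zero has been the separated molecules. The two partners also form a complex, and this minimum at the reactant end of the path is a second zero. Counted from it, the saddle point has a barrier of 30.6 kcal/mol at ωB97M-V/def2-TZVP//B3LYP-D3(BJ)/def2-SVP in the gas phase, in electronic energy, above the complex of the two partners. Enthalpy on this zero gives a barrier of 29.5 kcal/mol at ωB97M-V/def2-TZVP//B3LYP-D3(BJ)/def2-SVP in the gas phase, in enthalpy, above the complex of the two partners. Free energy on this zero gives a barrier of 31.5 kcal/mol at ωB97M-V/def2-TZVP//B3LYP-D3(BJ)/def2-SVP in the gas phase, in free energy (harmonic, 1 atm), above the complex of the two partners.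

How far apart do the two zeros lie? Counted from the complex of the two partners the barrier in electronic energy at B3LYP-D3(BJ)/def2-SVP in the gas phase is 11.2 kcal/mol higher than counted from the separated molecules. The depth of the complex is no sharp number here: in a double-zeta basis close partners borrow each other's basis functions, and that lowers both the complex and the transition state by a few kcal/mol against the separated molecules.

Where does the step lead? The path has a -94.7 kcal/mol reaction energy at B3LYP-D3(BJ)/def2-SVP in the gas phase, in electronic energy, between the minima at the two ends of the path. The path has a -99.7 kcal/mol reaction energy at ωB97M-V/def2-TZVP//B3LYP-D3(BJ)/def2-SVP in the gas phase, in electronic energy, between the minima at the two ends of the path.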